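The forecaster could see the structures and the list of bonds that change, and it could see no number from any calculation. What a chemist wants from such a drawing is plain enough: the height of the barrier, the lengths of the two main bonds at the transition state, and the overall look of that structure.

The reaction as drawn is `C/[CH:7]=[N:8]/[NH:6][NH:2][CH:5](C)O>>C[C@H:7](/[N:8]=[NH+:6]\[NH-:2])[C@@H:5](C)O`. Reading the left side, C7 carries a methyl group and is double-bonded to N8. N8 is joined to N6, N6 to N2, and N2 to C5, which bears a methyl group and a hydroxyl group. On the right side, C5 is bonded to C7, N6 has a formal positive charge, and N2 at the end of the chain has a formal negative charge. So C5-C7 forms, C5-N2 breaks, C7-N8 drops to a single bond, and N6-N8 rises to a double bond.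

The forecaster pictured C5 moving along the chain from N2 to C7 in a cyclic arrangement with partial bonds to both. The forecaster reasoned that a tetrahedral carbon would migrate poorly, since its directional bonding orbital could not bridge two centres well at once. It also reasoned that the product would lie well above the reactant, since charge would sit separated on adjacent nitrogens with no solvent to ease it. The forecaster judged that the poor migration and the costly product would both add to the barrier. It concluded that the transition state should look like the product and be late. The forecaster expected the new bond to be fairly well developed and the old bond to be substantially stretched, with the two of like length.

Now to the calculation, beginning with the geometry of the bond that leaves. The starting structure has C5-N2 measuring 1.47 Å at the reactant end of the path. The optimised transition state has C5-N2 measuring 2.41 Å at the transition state. The forecast of 2.05 Å for C5-N2 is 0.36 Å shorter than the calculated value.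

Next comes the bond being made, and the same structure shows C5-C7 measuring 2.43 Å. The forecast of 2.05 Å for C5-C7 is 0.38 Å shorter than the calculated value. The finished molecule has C5-C7 measuring 1.56 Å at the product end of the path.

With the geometry in hand, the energy of the step comes next. Unless something else is named, an energy here is an electronic energy at ωB97M-V/def2-TZVP on geometries from B3LYP-D3(BJ)/def2-SVP in the gas phase, and a barrier is counted from the minimum at the reactant end of the path. Across the whole step the calculation has a reaction energy of 9.1 kcal/mol in electronic energy between the minima at the two ends of the path at ωB97M-V/def2-TZVP//B3LYP-D3(BJ)/def2-SVP in the gas phase. The cost of getting across is a 63.1 kcal/mol barrier in electronic energy above the minimum at the reactant end of the path at ωB97M-V/def2-TZVP//B3LYP-D3(BJ)/def2-SVP in the gas phase. The blind forecast of 48.0 kcal/mol for the barrier in electronic energy above the minimum at the reactant end of the path at ωB97M-V/def2-TZVP//B3LYP-D3(BJ)/def2-SVP in the gas phase lies 15.1 kcal/mol under the calculated value.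

What remains is how far the electrons and bonds have moved at the top of the climb, and for this the charges are IAO charges and the bond orders are of Wiberg's kind, in the IAO basis, at B3LYP-D3(BJ)/def2-SVP. The atom that is left behind carries -0.34 e on N2 at the reactant end of the path and -0.48 e on N2 at the transition state. The migrating atom carries 0.20 e on C5 at the reactant end of the path and 0.06 e on C5 at the transition state.

The two main bonds appear in the calculation as C5-C7 with a bond order of 0.34 and C5-N2 with a bond order of 0.35. The chain beside them has N6-N2 with a bond order of 1.28 and C7-N8 with a bond order of 1.48. Measured against the finished bonds, C5-C7 has covered 35% of the way to its product bond order, and C5-N2 has covered 65% of the way to its product bond order. At the transition state, C5-N2 is further along than C5-C7. Taking the two bonds as a pair, the two forming and breaking bonds have made 50% of their change in bond order on average at the transition state. For the step as a whole, along the path the bonds change in one stage. On the overall look of the structure at the top, the blind forecast that the transition state would be late does not hold: this is a central transition state.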